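A: Here is the step as drawn: `[C@@H]1(O[C@H]([C@@H]([C@@H]1O)O)n1c2c(c(O)nc(N)n2)c([C@]([O-:10])([NH+:3]2CCCC2)OCC(F)(F)F)c1)CO.[nH:7]1cccc[c:1]1=[O:6]>>n1c2n([C@@H]3O[C@@H]([C@H]([C@H]3O)O)CO)cc(c2c(O)nc1N)[C@@]([N:3]1CCCC1)([OH:10])OCC(F)(F)F.[OH:6][c:1]1[n:7]cccc1`. On the left, the carbon bearing O10 also carries a trifluoroethoxy group and N3, a ring nitrogen that holds H3 and a formal plus charge. O10 itself has a formal minus charge. In the pyridone, N7 holds H7, and C1 next to N7 bears the carbonyl oxygen O6.

B: Which bonds have to change?

A: O10-H7 and H3-O6 form, N3-H3 and N7-H7 break, and O6-C1 falls to a single bond.

A: In kind, the step is a proton relay through 2-pyridone that turns a zwitterionic tetrahedral adduct into the neutral one.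

B: What would one expect from the structures alone?

A: The forecaster expected the loss of separated charge to make the step strongly downhill. It reasoned that the transition state should be early and the energy surface nearly flat.

B: And the two protons?

A: The forecaster judged O10 strongly basic and N7-H7 fairly acidic. It reasoned that N7-H7 should therefore be the more stretched of the two breaking bonds. The forecaster expected N3-H3 to be the less stretched one, since O6 should become a good acceptor only once the pyridone had lost H7.

B: What do the breaking bonds look like in the reactant?

A: The calculation finds N3-H3 of length 1.05 Å at the reactant end and N7-H7 at 1.05 Å at the reactant end.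

B: And at the saddle point, which of them is stretched more?

A: N7-H7 at the transition state, 1.36 Å, is longer than N3-H3, 1.12 Å. The blind forecast of 1.14 Å for N3-H3 at the saddle point came out 0.02 Å too long. For the other breaking bond, the guess of 1.28 Å for N7-H7 lay 0.08 Å too short.

B: The forming bonds?

A: O10-H7 at the saddle point, 1.14 Å, is shorter than H3-O6, 1.42 Å. In the product the optimised structure has O10-H7 measuring 1.00 Å in the path's last minimum and H3-O6 at 1.00 Å at the path's end.

B: How much bonding do those distances amount to at the saddle point?

A: GFN2-xTB provided the bond orders, of Wiberg's kind. The breaking bonds show a bond order of 0.64 for N3-H3 at the transition state and a bond order of 0.35 for N7-H7. The forming bonds show a bond order of 0.52 for O10-H7 and a bond order of 0.24 for H3-O6. In the pyridone ring, the carbonyl carbon and its oxygen have a bond order of 1.37 for O6-C1.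

B: How high is the barrier?

A: The measure is gas-phase electronic energy, from the path's first minimum, unless said otherwise; in that minimum the molecules lie together as one complex. Both energies and geometries are those of OrbMol v2, which is a neural network potential. The step has a barrier of 5.6 kcal/mol. The blind forecast of 2.0 kcal/mol for the barrier was 3.6 kcal/mol too low. One initial conformer lies behind the barrier.

B: And the balance of the step?

A: The two sides differ by a reaction energy of -0.3 kcal/mol, from one end of the path to the other, the products staying together as one complex. At this level, and between these two complexes, the step is less downhill than the forecaster expected. The potential approximates ωB97M-V in def2-TZVPD. A shift fitted to DFT on like steps lowered the energy of the saddle point by three tenths of a kcal/mol.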